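Bonds to make and break, by atom label, in `CC[CH2:5][S:2][S@:4](C(C)(C)C)=[O:8]>>CC[CH:5]=[S:2].CC(C)(C)[S:4][OH:8]`: H5-O8 forms, while H5-C5 and S2-S4 break. As drawn, from left to right, this step is a syn elimination of a thiosulfinate over five centres, giving a thiocarbonyl compound and a sulfenic acid. The reactant has two sulfur atoms joined to each other. S2 carries a propyl group through C5, and C5 holds H5, one further hydrogen and an ethyl group. S4 carries a tert-butyl group and O8, and it is a stereocentre in the reactant. H5 passes from C5 to O8. C5-S2 rises to a double bond. One product is `CC[CH:5]=[S:2]`, in which S2 has C5 as its sole partner. S4-O8 drops to a single bond. The other product is `CC(C)(C)[S:4][OH:8]`, in which O8 bears the former H5 and S4 is bonded to O8 and to the central carbon of the tert-butyl group, and S4 is a stereocentre no longer. At the saddle point the reacting atoms H5, C5, S2, S4 and O8 form a ring of five atoms. Nothing was optimised in a solvent model: the gas-phase geometries are kept, and the energy in such a model is computed on them as they are; one level serves throughout, B3LYP-D3(BJ)/def2-SVP, and the energies are electronic; each barrier stands above the reactant at its lowest located minimum. This step has a barrier of 18.7 kcal/mol in a conductor-like polarizable continuum model of acetonitrile and one of 18.1 kcal/mol in the SMD (solvation model based on density) continuum model of acetonitrile; that makes a shift of -0.6 kcal/mol. Looking at all 89 counted steps of this class, this change of model moves the barrier by -0.5 kcal/mol in the median; -0.7 kcal/mol to -0.3 kcal/mol covers eight of ten steps; this step is one of the counted; it lies within that span. As for a further step of this class, the barrier in the conductor-like model of acetonitrile less 0.5 kcal/mol serves as the estimate of the one in the SMD model of acetonitrile, the margin being 0.2 kcal/mol, the farthest that the span runs from its median; no error of a continuum model is in that margin, only the spread of the shift. With this step's own numbers the rule reads 18.7 kcal/mol less 0.5 kcal/mol, or 18.2 kcal/mol; in the SMD model of acetonitrile the calculation finds 18.1 kcal/mol; the gap, 0.1 kcal/mol, lies inside the margin; without the 0.5 kcal/mol of the rule the gap is 0.6 kcal/mol. The def2-SVP basis is too small for the bonds of oxidised sulfur. On the same geometries the more reliable ωB97M-V/def2-TZVP puts this step's gas-phase barrier 10.1 kcal/mol higher than B3LYP-D3(BJ)/def2-SVP does.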